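Student: Here is the step, `CC(=O)[N-:7]/[N+:5](C)=[N:4]/C(F)(F)F.Br[C:9]#[CH:6]>>CC(=O)[N:7]1[N:5](C)[N:4](C(F)(F)F)[CH:6]=[C:9]1Br`; from the structures alone, how high a barrier and what sort of transition state would you guess, and how does that compare with the calculation?

Tutor: On seeing these structures, the forecaster thought of a dipole made of three nitrogens, with N7 and N4 as its ends and N5 at its centre. Let us read the drawing with care before going on. As drawn, N7 bears the acetyl group and a formal negative charge, N5 bears the methyl group and a formal positive charge, and N4 bears the trifluoromethyl group. The other molecule is an alkyne with bromine on C9 and hydrogen on C6. Two bonds form, N4-C6 and N7-C9, and they close a ring of five atoms. N4-N5 drops to a single bond in the product, and C6-C9 drops to a double bond.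

As drawn, from left to right, this step is a 1,3-dipolar cycloaddition of an azimine to an alkyne.

To keep the names straight, partner A is `CC(=O)[N-:7]/[N+:5](C)=[N:4]/C(F)(F)F`, which bears N4, N5 and N7, and partner B is `[CH:6]#[C:9]Br`, which bears C6 and C9.

Now the reasoning from the structures. The forecaster reasoned that the acetyl group would delocalise charge from N7. It reasoned that the trifluoromethyl group would pull density from N4. The forecaster concluded that the dipole would be rather electron-poor. The forecaster judged that partner B would be only slightly polarised. The forecaster argued that neither partner would be strongly activated toward the other, and it mistakenly reasoned that counting from a complex would remove some of the cost; a bound complex lies below the separated partners in electronic energy, so counting from it raises the barrier.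

The two lengths came from a second line of thought. The forecaster thought that N7 would remain the more nucleophilic end despite the acetyl group. It reasoned that C9 would be the more electrophilic end of the alkyne because the bromine would withdraw inductively. The forecaster expected N7-C9 to be the tighter of the two forming bonds, and it expected N4-C6 to be the looser one. The forecaster judged that both bonds would still be beyond bonding distance and the alkyne only modestly bent, and it concluded that the transition state would be central.

Let us turn to the calculation, taking your questions in order. Energies need a convention: unless something else is named, an energy here is an electronic energy at ωB97M-V/def2-TZVP on geometries from B3LYP-D3(BJ)/def2-SVP in the gas phase, and a barrier is counted from the complex of the two partners. The path has a single stage, and its saddle point carries a single imaginary frequency of 327i cm-1. In that mode, N4-C6 makes up 58% of the stretching of the two forming bonds in the imaginary mode, and N7-C9 makes up 42% of the stretching of the two forming bonds in the imaginary mode.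

Each partner has to take on its transition-state shape, and that cost is the place to begin. The electronic distortion energy of partner B at B3LYP-D3(BJ)/def2-SVP in the gas phase, 13.0 kcal/mol, is larger than that of partner A, 6.5 kcal/mol. Against those costs stands an electronic interaction energy of -11.5 kcal/mol between the two distorted partners at the transition state at B3LYP-D3(BJ)/def2-SVP in the gas phase. The 6.5 kcal/mol of electronic energy to distort partner A, the 13.0 kcal/mol of electronic energy to distort partner B and the electronic interaction energy of -11.5 kcal/mol between them add up to the barrier of 8.0 kcal/mol in electronic energy above the separated molecules at B3LYP-D3(BJ)/def2-SVP in the gas phase.

The barrier that answers your question is a barrier of 20.1 kcal/mol in electronic energy above the complex of the two partners at ωB97M-V/def2-TZVP//B3LYP-D3(BJ)/def2-SVP in the gas phase. The blind forecast of 17.0 kcal/mol for the barrier in electronic energy above the complex of the two partners at ωB97M-V/def2-TZVP//B3LYP-D3(BJ)/def2-SVP in the gas phase lies 3.1 kcal/mol under the calculated value. The ring closes with a reaction energy in electronic energy between the minima at the two ends of the path at ωB97M-V/def2-TZVP//B3LYP-D3(BJ)/def2-SVP in the gas phase that comes to -62.9 kcal/mol.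

Next comes the geometry of the saddle point, one new bond at a time. At the trifluoromethyl end, the optimised structure has N4-C6 measuring 2.07 Å at the transition state. The forecast of 2.45 Å for N4-C6 is 0.38 Å longer than the calculated value. At the acetyl end, the structure has N7-C9 measuring 2.34 Å. The forecast of 2.15 Å for N7-C9 is 0.19 Å shorter than the calculated value. For scale, the path ends with N4-C6 measuring 1.43 Å at the product end of the path and N7-C9 measuring 1.42 Å.

That leaves your question about the kind of transition state, and lengths alone are a poor ruler for it. Charges are IAO charges and bond orders are Wiberg bond orders in the IAO basis, at B3LYP-D3(BJ)/def2-SVP. The two new bonds stand at N4-C6 with a bond order of 0.35 at the transition state and N7-C9 with a bond order of 0.24. Inside the partners, the computed structure has N4-N5 with a bond order of 1.30, N7-N5 with a bond order of 1.32 and C6-C9 with a bond order of 2.45. The end nitrogens can be read from their charges, starting with a charge of -0.29 e on N4 at the reactant end of the path and a charge of -0.22 e on N4 at the transition state. At the acetyl end there is a charge of -0.27 e on N7 at the reactant end of the path and a charge of -0.23 e on N7 at the transition state. Measured against the whole path, N4-C6 has made 34% of its change in bond order, and N7-C9 has made 23% of its change in bond order. On average the two forming bonds stand at 29% of their change in bond order, with a synchronicity of 0.81 at the transition state. The blind forecast that the transition state would be central does not hold: the saddle point is early.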